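Start with the drawing of the trifluoromethyl member: `FC(F)(F)/[CH:5]=[CH:2]/[CH:9]=[CH2:6].Brc1ccc(C[CH:1]=[O:3])cc1>>FC(F)(F)[C@H:5]1[CH:2]=[CH:9][CH2:6][O:3][C@H:1]1Cc1ccc(Br)cc1`. The group in question stands on C5, one of the two diene carbons that take up a new bond, and here the diene is `[CH2:6]=[CH:9]/[CH:2]=[CH:5]/C(F)(F)F`. The methyl member puts a methyl group on that same carbon, in the diene `[CH2:6]=[CH:9]/[CH:2]=[CH:5]/C`. The aldehyde `[O:3]=[CH:1]Cc1ccc(Br)cc1` stays the same in both, with its bromophenylmethyl group on C1, the carbonyl carbon. Two bonds form: C5-C1 and C6-O3. C1-O3 drops to a single bond, C5-C2 and C9-C6 drop to single bonds, and C2-C9 rises to a double bond. The product `FC(F)(F)[C@H]1C=CCO[C@H]1Cc1ccc(Br)cc1` is a six-membered ring with one oxygen in it.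

The forecaster reasoned that the diene would supply the electrons and that the aldehyde carbonyl would take them. It reasoned that a methyl group would raise the diene's occupied level and make it the stronger donor. The forecaster expected a trifluoromethyl group to pull density out of the diene and to make it a poor donor. It expected the effect to be felt in full with the group on a reacting carbon. The forecaster concluded that the methyl member should have the lower barrier and that the gap should be clear.

For the energies, unless something else is named, barriers are counted from the separated molecules and given in electronic energy, in the gas phase, at ωB97M-V/def2-TZVP//B3LYP-D3(BJ)/def2-SVP. On the direction of the effect, the blind forecast that the methyl member would have the lower barrier does not hold: the barrier in electronic energy above the separated molecules at ωB97M-V/def2-TZVP//B3LYP-D3(BJ)/def2-SVP in the gas phase for the methyl member, 24.3 kcal/mol, is higher than that for the trifluoromethyl member, 22.2 kcal/mol. As for its size, the blind forecast of 4.0 kcal/mol for the gap by which the methyl member would lie below the other, both barriers taken in electronic energy above the separated molecules at ωB97M-V/def2-TZVP//B3LYP-D3(BJ)/def2-SVP in the gas phase, came out 6.1 kcal/mol too large. In the calculation, the barrier in electronic energy above the separated molecules at ωB97M-V/def2-TZVP//B3LYP-D3(BJ)/def2-SVP in the gas phase of the trifluoromethyl member lies 2.1 kcal/mol below that of the methyl member.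

Now the transition states, where the reacting atoms form a ring of six atoms, endo in both members. The charges are IAO charges and the bond orders are of Wiberg's kind, in the IAO basis, at B3LYP-D3(BJ)/def2-SVP. The group stands on C5, and that carbon is the first place to look. At this atom, the charge on C5 at the transition state of the methyl member, -0.13 e, is more positive than that at the transition state of the trifluoromethyl member, -0.22 e. The two forming bonds come next, along with the other reacting atoms: the two members are about the same in the share of its change in bond order that C5-C1 has made, the share of its change in bond order that C6-O3 has made, the charge on C6, the charge on C1 and the charge on O3, all at the transition state. As for position along the path, the transition state is central in both members.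

The far end of the step is the ring as drawn, and for the methyl member that ring is `C[C@H]1C=CCO[C@H]1Cc1ccc(Br)cc1`. Comparing the two ends of the step, the reaction energy in electronic energy between the separate, relaxed molecules of the two sides at ωB97M-V/def2-TZVP//B3LYP-D3(BJ)/def2-SVP in the gas phase for the methyl member, -26.9 kcal/mol, and that for the trifluoromethyl member, -27.0 kcal/mol, are about the same. A last comparison goes back to the barriers: the barrier in electronic energy above the separated molecules at B3LYP-D3(BJ)/def2-SVP in the gas phase for the trifluoromethyl member, 14.8 kcal/mol, is lower than that for the methyl member, 17.6 kcal/mol.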